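How does this alkene add across this ring, and how high is the climb?

Here is the step as drawn: `[cH:10]1[cH:9][n:3][n:2][cH:7][n:4]1.CC(=O)O[CH:11]=[C:5](C)C>>CC(=O)O[C@@H:11]1[C@H:7]2[N:2]=[N:3][C@H:9]([CH:10]=[N:4]2)[C:5]1(C)C`. The ring `[cH:10]1[cH:9][n:3][n:2][cH:7][n:4]1` has six atoms, three carbons and three nitrogens. C7 carries a hydrogen and sits between N2 and N4. C9 also carries a hydrogen, and its neighbours are N3 and C10. C10 carries a hydrogen too and is bonded to N4. Two bridges therefore link C7 and C9 in the ring: N2 and N3 on one side, N4 and C10 on the other. In the alkene `CC(=O)O[CH:11]=[C:5](C)C`, C11 carries a hydrogen and the oxygen of the ester group, and C5 carries two methyl groups. As drawn, from left to right, this step is a Diels-Alder reaction of an azine with an alkene. Two bonds form, C9-C5 and C7-C11, and C5-C11 drops to a single bond.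

What could one foresee from the structures alone? The forecaster expected both new bonds to arise in one passage over a single saddle. It reasoned that the ester oxygen on C11 would push electron density onto C5. In the forecaster's view the ring carbon C9 would be electrophilic, and the pairing of C5 with C9 would be the charge-driven contact. The forecaster concluded that C9-C5 should change before C7-C11. The forecaster reasoned that the ring would have to give up its special stability. It expected the acyloxy group to donate only moderately. It thought that the polarity match would keep the cost in check. The forecaster expected a roughly central transition state, with the forming bonds partly made.

Now to the calculation. What follows is electronic energy at B3LYP-D3(BJ)/def2-SVP in the gas phase, with each barrier counted from the complex of the two partners, wherever nothing else is named. By bond order is meant the Wiberg bond order in the IAO basis, by charge the IAO charge.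

Keep your eye on the atom pairs C9 with C5 and C7 with C11. The point at 23% of the stretch of the path in which the bonds change has an electronic energy at B3LYP-D3(BJ)/def2-SVP in the gas phase of 19.7 kcal/mol above the complex of the two partners, with 2.43 Å for C9-C5 (bond order 0.12), 2.41 Å for C7-C11 (0.13).

Where does the transition state lie? The transition state lies at 55% of the stretch of the path in which the bonds change. The blind forecast that the transition state would be central holds: early or late is judged here by the bond orders: on average the two forming bonds have come 46% of their way at the transition state (early under 40%, late over 60%), which makes it central; the place on the way, in per cent of the stretch, is a second measure.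

In the calculation the climb to that saddle comes to a 28.9 kcal/mol barrier in electronic energy above the complex of the two partners at ωB97M-V/def2-TZVP//B3LYP-D3(BJ)/def2-SVP in the gas phase. Beside it stands a 28.1 kcal/mol barrier in electronic energy above the complex of the two partners at B3LYP-D3(BJ)/def2-SVP in the gas phase. The blind forecast of 21.0 kcal/mol for the barrier in electronic energy above the complex of the two partners at B3LYP-D3(BJ)/def2-SVP in the gas phase lies 7.1 kcal/mol under the calculated value.

Do the two new bonds change together or one after the other? The blind forecast that C9-C5 would change before C7-C11 along the path does not hold: along the path C7-C11 and C9-C5 change together.

Now the shape of the path. The forecast that the path would run in one stage holds: the path has a single stage.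

Then look again at C9-C5 and C7-C11. The point at 97% of the stretch of the path in which the bonds change has an electronic energy at B3LYP-D3(BJ)/def2-SVP in the gas phase of 5.8 kcal/mol above the complex of the two partners, with 1.71 Å for C9-C5 (bond order 0.85), 1.68 Å for C7-C11 (0.87). From the point at 97% of that stretch the energy has 6.6 kcal/mol yet to fall to the minimum at the product end of the path. The calculation gives a -0.8 kcal/mol reaction energy in electronic energy between the minima at the two ends of the path at B3LYP-D3(BJ)/def2-SVP in the gas phase. This step's reaction energy is better taken from ωB97M-V/def2-TZVP, which on the same geometries gives -8.6 kcal/mol.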